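Which bonds change in the step `CC(=O)[N-:9][N+:5](C)=[CH2:3].[CH:7]#[CH:1]>>CC(=O)[N:9]1[N:5](C)[CH2:3][CH:7]=[CH:1]1`, how high is its barrier, and where does it stand in its class?

As drawn, N9 bears an acetyl group and the formal negative charge, N5 bears a methyl group and the formal positive charge, and C3 is a methylene end joined to N5 by a double bond. The step drawn here, read from left to right, is a 1,3-dipolar cycloaddition of an azomethine imine to an alkyne. The partner `[CH:7]#[CH:1]` is acetylene, with one hydrogen on each of C7 and C1. Two bonds form, C3-C7 and N9-C1, each joining one alkyne carbon to the azomethine imine. In the same step C3-N5 drops to a single bond, and C7-C1, a triple bond in the alkyne, is a double bond in the product. The product `CC(=O)N1C=CCN1C` holds a new five-membered ring of two nitrogens and three carbons, and it carries no formal charge.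

On geometries from B3LYP-D3(BJ)/def2-SVP throughout: electronic energies in the gas phase, with barriers from the separated molecules. The barrier of this step: 13.4 kcal/mol at B3LYP/def2-SVP; 7.5 kcal/mol at B3LYP-D3(BJ)/def2-SVP; the move, -5.9 kcal/mol. Its class, 54 steps computed alike, has a median of -7.6 kcal/mol for that change, with eight of ten from -9.3 kcal/mol to -6.8 kcal/mol: this step lies over the upper end of that span. Take the barrier at B3LYP/def2-SVP of a next step computed alike and add the median of its class; the barrier at B3LYP-D3(BJ)/def2-SVP should lie within 1.7 kcal/mol of that: the sum lay that near in eight of ten or more of the steps counted. If nothing is added, this step's barrier at B3LYP/def2-SVP is 5.9 kcal/mol off the one at B3LYP-D3(BJ)/def2-SVP; the sum with the median, 5.8 kcal/mol, is 1.7 kcal/mol off, within the allowance; that allowance is the span's longer side from the median: a step can lie beyond the end nearer the median and within the allowance. The 54 steps counted include this step.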